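`FC(F)(F)[C:2]#[N+:1][O-:6].CO[C:8]1=[CH:5]CCC1=O`

What has to be known before a barrier can be quoted for this step? The ring in which the bonds change has five atoms: C2, N1 and O6 of `FC(F)(F)[C:2]#[N+:1][O-:6]`, and C8 and C5 of `CO[C:8]1=[CH:5]CCC1=O`. C2-C8 forms and O6-C5 forms. C2-N1, drawn triple in the reactant, drops to a double bond, and C8-C5 drops to a single bond. C8 carries the methoxy group and stands next to the ketone carbon; C2 carries the trifluoromethyl group. The product is `CO[C@:8]12C(=O)CC[C@H:5]1[O:6][N:1]=[C:2]2C(F)(F)F`.

How high does the saddle point lie, and above what? A convention has to come ahead of any number: the level is ωB97M-V/def2-TZVP//B3LYP-D3(BJ)/def2-SVP in the gas phase and the energies are given in electronic energy, unless something else is named; a barrier is counted from the separated molecules. Under it the climb comes out as a barrier of 15.7 kcal/mol in electronic energy above the separated molecules at ωB97M-V/def2-TZVP//B3LYP-D3(BJ)/def2-SVP in the gas phase.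

Is that the only number this saddle point can carry? The vibrations of the molecules are still left out. With them at their ground level, the calculation yields a barrier of 16.2 kcal/mol in electronic energy with zero-point energy above the separated molecules at ωB97M-V/def2-TZVP//B3LYP-D3(BJ)/def2-SVP in the gas phase. Thermal energy comes next, and the result is a barrier of 15.8 kcal/mol in enthalpy above the separated molecules at ωB97M-V/def2-TZVP//B3LYP-D3(BJ)/def2-SVP in the gas phase.

What does the step to free energy do? The free energy of activation is the difference in free energy between the transition state and the starting point from which it is counted, and it is the quantity that enters a rate expression. For this saddle point the result is a barrier of 29.9 kcal/mol in free energy (harmonic, 1 atm) above the separated molecules at ωB97M-V/def2-TZVP//B3LYP-D3(BJ)/def2-SVP in the gas phase. As for the step itself, going from electronic energy to free energy (harmonic, 1 atm) at B3LYP-D3(BJ)/def2-SVP in the gas phase raises the barrier, counted from the separated molecules, by 14.2 kcal/mol.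

Does the handling of the softest vibrations matter? With them treated separately, the optimised structures lead to a barrier of 30.0 kcal/mol in free energy (low modes after Grimme, 1 atm) above the separated molecules at ωB97M-V/def2-TZVP//B3LYP-D3(BJ)/def2-SVP in the gas phase. And the standard state? Changing it leaves a barrier of 28.0 kcal/mol in free energy (harmonic, 1 M) above the separated molecules at ωB97M-V/def2-TZVP//B3LYP-D3(BJ)/def2-SVP in the gas phase, and with both changes in place there is a barrier of 28.1 kcal/mol in free energy (low modes after Grimme, 1 M) above the separated molecules at ωB97M-V/def2-TZVP//B3LYP-D3(BJ)/def2-SVP in the gas phase.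

How does the number depend on the method applied to the same geometries? Side by side, on the geometries optimised at B3LYP-D3(BJ)/def2-SVP, the saddle point's and those of the minima on both sides, the barrier in electronic energy above the separated molecules in the gas phase comes to 8.6 kcal/mol at B3LYP-D3(BJ)/def2-SVP, 15.6 kcal/mol at B3LYP/6-31G(d), 13.7 kcal/mol at B3LYP-D3(BJ)/def2-TZVP and 15.7 kcal/mol at ωB97M-V/def2-TZVP. Against the level of the geometry, in electronic energy in the gas phase, the change from B3LYP-D3(BJ)/def2-SVP to B3LYP/6-31G(d)//B3LYP-D3(BJ)/def2-SVP raises the barrier, counted from the separated molecules, by 7.0 kcal/mol. Likewise, in electronic energy in the gas phase, the change from B3LYP-D3(BJ)/def2-SVP to B3LYP-D3(BJ)/def2-TZVP//B3LYP-D3(BJ)/def2-SVP raises the barrier, counted from the separated molecules, by 5.1 kcal/mol.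

What does a surrounding medium do? For one solvent, going from the gas phase to a conductor-like polarizable continuum model of toluene at B3LYP-D3(BJ)/def2-SVP, in electronic energy, raises the barrier, counted from the separated molecules, by 1.8 kcal/mol, and going from the gas phase to the SMD (solvation model based on density) continuum model of toluene at B3LYP-D3(BJ)/def2-SVP, in electronic energy, raises the barrier, counted from the separated molecules, by 2.6 kcal/mol. For the other, going from the gas phase to a conductor-like polarizable continuum model of acetonitrile at B3LYP-D3(BJ)/def2-SVP, in electronic energy, raises the barrier, counted from the separated molecules, by 3.5 kcal/mol, and going from the gas phase to the SMD (solvation model based on density) continuum model of acetonitrile at B3LYP-D3(BJ)/def2-SVP, in electronic energy, raises the barrier, counted from the separated molecules, by 3.2 kcal/mol.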